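Four bonds have to change in `CC(C)(C)OC(=O)[C:5]1=[CH:6][CH2:1][CH2:8]1>>CC(C)(C)OC(=O)[C:5]([CH:6]=[CH2:1])=[CH2:8]`: C1-C8, C1-C6, C5-C8 and C6-C5. Read from the left, the structure is a cyclobutene, a four-membered carbon ring in which C5 and C6 share the one double bond and C1 and C8 are the two methylene carbons. C5 carries the ester group, a tert-butyl ester, and no hydrogen; C6 carries one hydrogen. The ring runs C5, C6, C1, C8 and back to C5. Read from the right, the same four carbons make an open chain in the sequence C8, C5, C6, C1, with a double bond at each end of the chain and a single bond in the middle: a butadiene with the ester group on C5, an inner carbon of the chain. C8 and C1 are now its two methylene ends.

Setting the two drawings side by side fixes what happens. C1-C8 breaks, and it is the only bond that is lost: the two methylene carbons part, and the ring opens. C1-C6 rises to a double bond. C5-C8 rises to a double bond. C6-C5 drops to a single bond. No pair of carbons that is unbonded on the left is bonded on the right. The bookkeeping closes: among the four carbons the drawn bond orders count to five on the left, from four ring bonds with one of them double, and to five on the right, from three bonds with two of them double. No hydrogen changes its carbon: C1 and C8 keep two each and C6 keeps one. The ester group keeps its link to C5, and none of its bonds is among the four that change. Reactant and product are therefore isomers. What remains to ask is how high the saddle point between the two structures stands.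

Each number in a solvent rests on single points at the gas-phase geometries, in electronic energy at B3LYP-D3(BJ)/def2-SVP, and is set against the gas phase; the barrier is counted from the minimum at the reactant end of the path; up to 0.5 kcal/mol counts as about the same. The calculation finds a barrier of 34.4 kcal/mol in the gas phase for the opening of this ring. In the conductor-like model acetonitrile lowers the barrier by 0.2 kcal/mol and toluene lowers it by 0.1 kcal/mol: both count as about the same as in the gas phase. In SMD acetonitrile raises the barrier by 0.8 kcal/mol and toluene raises it by 1.1 kcal/mol. For toluene SMD leaves the barrier 1.2 kcal/mol above the conductor-like model's, the larger of the two gaps between the models. Charges are IAO charges. The labelled atoms are the four carbons of the ring as drawn, C5 with the ester group, C6, C1 and C8: C1-C8 breaks, C1-C6 rises to a double bond, C5-C8 rises to a double bond, and C6-C5 drops to a single bond. The labelled atoms bear about as much charge, whatever its sign, at the transition state as at the reactant end of the path. Take 100 steps computed alike whose labelled atoms bear about as much charge, signs aside, at the transition state: acetonitrile in the conductor-like model lowers the barrier in 51 of them, leaves it about the same in 33 and raises it in 16; this step is among the 33 with about the same barrier; in SMD acetonitrile raises this step's barrier.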